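The reactant `CC(=O)[C@@H:8]([CH:4]=[CH2:5])[O:6][C:2](C)=[CH2:9]` carries an acetyl group on C8, the carbon that is also bonded to O6 and to the vinyl unit made of C4 and C5. On the other side of O6 stands C2, which bears a methyl group and the methylene end C9.

Which bonds must change to reach `CC(=O)/[CH:8]=[CH:4]/[CH2:5][CH2:9][C:2](C)=[O:6]`? C9-C5 forms and O6-C8 breaks. C2-O6 rises to a double bond, and so does C8-C4. C9-C2 drops to a single bond, as does C4-C5. The reacting atoms form a ring of six atoms at the transition state, in the chair shape.

How high should the climb be? The forecaster reasoned that the methyl group on C2 would ease the rearrangement. It thought that the acetyl group on C8 would cost something, since that carbon gives up its bond to oxygen. The forecaster concluded that the barrier should be that of an alkyl-substituted case with a small addition.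

What should the step release? The forecaster expected a clear gain from the new carbonyl group. It reasoned that the new double bond, standing next to the acetyl carbonyl, would add to that gain.

Now the energies, and with them a convention: what follows is electronic energy at ωB97M-V/def2-TZVP on geometries from B3LYP-D3(BJ)/def2-SVP in the gas phase wherever nothing else is named, with each barrier counted from the reactant at its lowest located minimum. For the saddle point the calculation finds a barrier of 31.1 kcal/mol in electronic energy above the reactant at its lowest located minimum at ωB97M-V/def2-TZVP//B3LYP-D3(BJ)/def2-SVP in the gas phase. On the height of the climb, the blind forecast of 27.0 kcal/mol for the barrier in electronic energy above the reactant at its lowest located minimum at ωB97M-V/def2-TZVP//B3LYP-D3(BJ)/def2-SVP in the gas phase lies 4.1 kcal/mol under the calculated value.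

From where else can the count start? Taken from the other starting point, the same saddle point has a barrier of 26.2 kcal/mol in electronic energy above the minimum at the reactant end of the path at ωB97M-V/def2-TZVP//B3LYP-D3(BJ)/def2-SVP in the gas phase.

What do other levels give on the same geometries? With the saddle point and the minima on both sides kept as optimised at B3LYP-D3(BJ)/def2-SVP, the barrier in electronic energy above the reactant at its lowest located minimum in the gas phase comes to 24.2 kcal/mol at B3LYP-D3(BJ)/def2-SVP, 22.9 kcal/mol at B3LYP-D3(BJ)/6-31G(d), 23.4 kcal/mol at B3LYP-D3(BJ)/def2-TZVP, 26.6 kcal/mol at PBE0-D3(BJ)/def2-TZVP and 31.1 kcal/mol at ωB97M-V/def2-TZVP. Against the geometry's own level the shifts are these: set against B3LYP-D3(BJ)/def2-SVP, B3LYP-D3(BJ)/6-31G(d)//B3LYP-D3(BJ)/def2-SVP lowers the barrier, counted from the reactant at its lowest located minimum, by 1.3 kcal/mol, both in electronic energy in the gas phase. Next, set against B3LYP-D3(BJ)/def2-SVP, B3LYP-D3(BJ)/def2-TZVP//B3LYP-D3(BJ)/def2-SVP moves the barrier, counted from the reactant at its lowest located minimum, by 0.9 kcal/mol, which counts as about the same, both in electronic energy in the gas phase. With the other functional, set against B3LYP-D3(BJ)/def2-SVP, PBE0-D3(BJ)/def2-TZVP//B3LYP-D3(BJ)/def2-SVP raises the barrier, counted from the reactant at its lowest located minimum, by 2.4 kcal/mol, both in electronic energy in the gas phase.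

What remains is the balance between the two sides, computed as a reaction energy of -22.6 kcal/mol in electronic energy between the separate, relaxed molecules of the two sides at ωB97M-V/def2-TZVP//B3LYP-D3(BJ)/def2-SVP in the gas phase. The blind forecast of -21.0 kcal/mol for the reaction energy in electronic energy between the separate, relaxed molecules of the two sides at ωB97M-V/def2-TZVP//B3LYP-D3(BJ)/def2-SVP in the gas phase lies 1.6 kcal/mol over the calculated value and counts as a hit.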